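When `O=C1CC[N+:9](=[CH2:6])[N-:2]1` meets `C[CH:8]=[CH2:1]`, two new bonds have to be made, each running from an end of the alkene to one of the two outer atoms of the three-atom unit, C6 or N2. Nothing has to be broken outright, yet C6-N9 drops to a single bond and C1-C8 drops to a single bond. C8 carries the methyl group and C1 is the bare methylene end. The ring with the carbonyl group stays in place throughout.

That leaves a fork. One pairing is `O=C1CC[N+:9](=[CH2:6])[N-:2]1.C[CH:8]=[CH2:1]>>C[C@@H:8]1[N:2]2C(=O)CC[N:9]2[CH2:6][CH2:1]1`: C6-C1 forms and N2-C8 forms, and the substituted carbon ends up on nitrogen. The other pairing is `O=C1CC[N+:9](=[CH2:6])[N-:2]1.C[CH:8]=[CH2:1]>>C[C@@H:8]1[CH2:6][N:9]2CCC(=O)[N:2]2[CH2:1]1`: C6-C8 forms and N2-C1 forms, and the substituted carbon ends up on carbon. The two products are `C[C@H:8]1[CH2:1][CH2:6][N:9]2CCC(=O)[N:2]12` and `C[C@@H:8]1[CH2:6][N:9]2CCC(=O)[N:2]2[CH2:1]1`, each with two rings fused at N2 and N9. Each pairing also comes in two shapes of transition state, endo and exo, with the same bonds and the same product. That makes four paths by name: endo substituted carbon at nitrogen, exo substituted carbon at carbon, endo substituted carbon at carbon and exo substituted carbon at nitrogen.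

Three questions are open. How far have the new bonds come at the top of each path? Which end of the alkene goes to N2? Does the shape count for as much as the pairing?

The optimised structures come one at a time, beginning with C6-C1 at 2.12 Å and N2-C8 at 2.37 Å at the transition state of the endo substituted carbon at nitrogen path. For how far the bonds have come, the bond orders are of Wiberg's kind, in the IAO basis, at B3LYP-D3(BJ)/def2-SVP. On that measure, the two forming bonds have made 34% of their change in bond order on average at the transition state of the endo substituted carbon at nitrogen path. The other pairing brings C6-C8 at 2.16 Å and N2-C1 at 2.27 Å at the transition state of the exo substituted carbon at carbon path, and the two forming bonds have made 35% of their change in bond order on average. Next comes C6-C8 at 2.15 Å and N2-C1 at 2.25 Å at the transition state of the endo substituted carbon at carbon path, and the two forming bonds have made 36% of their change in bond order on average. Then comes C6-C1 at 2.17 Å and N2-C8 at 2.32 Å at the transition state of the exo substituted carbon at nitrogen path, and the two forming bonds have made 33% of their change in bond order on average. Across the four structures, the transition state is early in all four paths.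

Now the heights, with one convention: unless something else is named, barriers are counted from the separated molecules and given in electronic energy, in the gas phase, at ωB97M-V/def2-TZVP//B3LYP-D3(BJ)/def2-SVP. For the nitrogen pairing in its endo shape, the calculation gives a barrier on the endo substituted carbon at nitrogen path of 10.1 kcal/mol in electronic energy above the separated molecules at ωB97M-V/def2-TZVP//B3LYP-D3(BJ)/def2-SVP in the gas phase. With the substituted carbon on carbon in the exo shape, there is a barrier on the exo substituted carbon at carbon path of 11.6 kcal/mol in electronic energy above the separated molecules at ωB97M-V/def2-TZVP//B3LYP-D3(BJ)/def2-SVP in the gas phase. The endo shape of that pairing has a barrier on the endo substituted carbon at carbon path of 12.6 kcal/mol in electronic energy above the separated molecules at ωB97M-V/def2-TZVP//B3LYP-D3(BJ)/def2-SVP in the gas phase. Back at the nitrogen pairing, the exo shape has a barrier on the exo substituted carbon at nitrogen path of 8.3 kcal/mol in electronic energy above the separated molecules at ωB97M-V/def2-TZVP//B3LYP-D3(BJ)/def2-SVP in the gas phase.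

Within the nitrogen pairing, the exo substituted carbon at nitrogen path is favoured over the endo substituted carbon at nitrogen path, of the paths computed. Changing the shape within that pairing, going from the exo substituted carbon at nitrogen path to the endo substituted carbon at nitrogen path raises the barrier in electronic energy above the separated molecules at ωB97M-V/def2-TZVP//B3LYP-D3(BJ)/def2-SVP in the gas phase by 1.8 kcal/mol, from 8.3 kcal/mol to 10.1 kcal/mol. Holding the exo shape and changing the pairing, going from the exo substituted carbon at nitrogen path to the exo substituted carbon at carbon path raises the barrier in electronic energy above the separated molecules at ωB97M-V/def2-TZVP//B3LYP-D3(BJ)/def2-SVP in the gas phase by 3.3 kcal/mol, from 8.3 kcal/mol to 11.6 kcal/mol. Across the two pairings, the barrier in electronic energy above the separated molecules at ωB97M-V/def2-TZVP//B3LYP-D3(BJ)/def2-SVP in the gas phase on the endo substituted carbon at nitrogen path, 10.1 kcal/mol, is lower than that on the exo substituted carbon at carbon path, 11.6 kcal/mol. Over all four paths there is a range of 4.3 kcal/mol between the lowest and the highest value of the barrier in electronic energy above the separated molecules at ωB97M-V/def2-TZVP//B3LYP-D3(BJ)/def2-SVP in the gas phase in the series.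

How even are the two new bonds at the top of each path? In rising order of the synchronicity at the transition state: the endo substituted carbon at nitrogen path, 0.77, and the exo substituted carbon at nitrogen path, 0.80, about the same; the exo substituted carbon at carbon path, 0.86, and the endo substituted carbon at carbon path, 0.87, about the same.

Turning to the two products, in rising order of the reaction energy in electronic energy between the separate, relaxed molecules of the two sides at ωB97M-V/def2-TZVP//B3LYP-D3(BJ)/def2-SVP in the gas phase: the endo substituted carbon at nitrogen path, -46.7 kcal/mol, and the exo substituted carbon at nitrogen path, -46.7 kcal/mol, about the same; the endo substituted carbon at carbon path, -44.5 kcal/mol, and the exo substituted carbon at carbon path, -44.5 kcal/mol, about the same.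

Does the reaction energy go along with the barrier here?

Among the four paths, in every pair that differs in both, the lower barrier in electronic energy above the separated molecules at ωB97M-V/def2-TZVP//B3LYP-D3(BJ)/def2-SVP in the gas phase goes with the lower reaction energy between the separate, relaxed molecules of the two sides; in one further pair the barrier differs though the reaction energy does not.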